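I start with what is drawn. The two molecules are `O=C1CC[N+:5](=[CH2:7])[N-:8]1` and `FC(F)[C:9]#[CH:2]`. The ring molecule holds five ring atoms. C7 is a methylene end hanging on N5, and N5 carries the formal plus charge. N8 carries the formal minus charge. N8 sits right next to the ring carbonyl group. That gives me a three-atom unit, with C7 and N8 as its two ends. In the other molecule, C9 and C2 are joined by a triple bond. C9 carries the difluoromethyl group. C2 carries a hydrogen.

Two new bonds must form, one at each end of that unit. C7 can reach either alkyne carbon. N8 then takes the other one. That is the fork, and I write out both branches. The substituted carbon at carbon path is `O=C1CC[N+:5](=[CH2:7])[N-:8]1.FC(F)[C:9]#[CH:2]>>O=C1CC[N:5]2[CH2:7][C:9](C(F)F)=[CH:2][N:8]12`. Here C7-C9 forms and N8-C2 forms. The substituted carbon at nitrogen path is `O=C1CC[N+:5](=[CH2:7])[N-:8]1.FC(F)[C:9]#[CH:2]>>O=C1CC[N:5]2[CH2:7][CH:2]=[C:9](C(F)F)[N:8]12`. Here C7-C2 forms and N8-C9 forms. C7-N5 drops to a single bond on both branches. C9 and C2 end up joined by a double bond in both products. Each product holds two rings of five atoms sharing the nitrogen-nitrogen bond. The products differ in where the difluoromethyl group sits: on the ring carbon bonded to C7, or on the ring carbon bonded to N8.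

Which pairing should come with the lower barrier? Here I set down what the forecaster reasoned from the structures alone. The forecaster reasoned that N8 would act as the nucleophilic end and C7 as the electrophilic end. The forecaster thought that the two fluorines would make the alkyne mildly electron-poor. It expected that the empty orbital of the alkyne would be polarized toward C2. The forecaster argued that the filled orbital at N8 should meet that empty orbital at C2. That pairing would place C7 on C9. The forecaster expected that partial negative charge on C9 would be stabilized by the neighbouring fluorines. The forecaster expected that the substituted carbon at carbon path would have the lower barrier. It reasoned that a purely inductive group would polarize the alkyne moderately. It guessed a size for the gap between the two barriers.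

For the energies, the level is ωB97M-V/def2-TZVP//B3LYP-D3(BJ)/def2-SVP in the gas phase, the energies are given in electronic energy and a barrier is counted from the separated molecules, unless something else is named. Which path comes with which barrier: the blind forecast that the substituted carbon at carbon path would have the lower barrier holds: the barrier in electronic energy above the separated molecules at ωB97M-V/def2-TZVP//B3LYP-D3(BJ)/def2-SVP in the gas phase on the substituted carbon at carbon path, 4.3 kcal/mol, is lower than that on the substituted carbon at nitrogen path, 5.9 kcal/mol. The blind forecast of 2.0 kcal/mol for the gap by which the substituted carbon at carbon path would lie below the other, both barriers taken in electronic energy above the separated molecules at ωB97M-V/def2-TZVP//B3LYP-D3(BJ)/def2-SVP in the gas phase, came out 0.4 kcal/mol too large, which counts as a hit.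

I write down the gap itself next. The barrier in electronic energy above the separated molecules at ωB97M-V/def2-TZVP//B3LYP-D3(BJ)/def2-SVP in the gas phase of the substituted carbon at carbon path lies 1.6 kcal/mol below that of the substituted carbon at nitrogen path. The substituted carbon at carbon path is favoured over the substituted carbon at nitrogen path, of the paths computed.

Now I move to the saddle points and the new bonds. By bond order is meant the Wiberg bond order in the IAO basis, at B3LYP-D3(BJ)/def2-SVP. One saddle point has C7-C9 at 2.22 Å and N8-C2 at 2.22 Å at the transition state of the substituted carbon at carbon path. How far have those two bonds come? C7-C9 has covered 30% of the way to its product bond order, and N8-C2 has covered 25% of the way to its product bond order.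

I take the other branch the same way. Its saddle point has C7-C2 at 2.17 Å and N8-C9 at 2.32 Å at the transition state of the substituted carbon at nitrogen path. I ask the same question of this pair. C7-C2 has covered 33% of the way to its product bond order, and N8-C9 has covered 21% of the way to its product bond order.

With both geometries in front of me, I place them on their paths: the transition state is early in both paths.

I still want the pair of barriers at the level of the geometries. The barrier in electronic energy above the separated molecules at B3LYP-D3(BJ)/def2-SVP in the gas phase on the substituted carbon at carbon path, -0.2 kcal/mol, is lower than that on the substituted carbon at nitrogen path, 1.1 kcal/mol.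

One question remains: what do the two products come to against the starting molecules? The reaction energy in electronic energy between the separate, relaxed molecules of the two sides at ωB97M-V/def2-TZVP//B3LYP-D3(BJ)/def2-SVP in the gas phase on the substituted carbon at carbon path, -64.7 kcal/mol, is lower than that on the substituted carbon at nitrogen path, -62.5 kcal/mol.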